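In `O=[C:7]1[CH2:8][C@:5](c2ccccn2)(C(F)(F)F)[O:6]1>>O=[C:7]=[O:6].FC(F)(F)[C:5](c1ccccn1)=[CH2:8]`, C8-C7 and C5-O6 break, and C8-C5 and O6-C7 each rise to a double bond. The step drawn here, read from left to right, is a loss of carbon dioxide from a beta-lactone ([2+2] cycloreversion to an alkene). The left side is the single molecule `O=[C:7]1[CH2:8][C@:5](c2ccccn2)(C(F)(F)F)[O:6]1`, whose ring has four atoms. C7 is the carbonyl carbon of that ring, and O6 is the ring oxygen that links it to C5. C8 is a methylene carbon between C7 and C5. C5 is the one stereocentre of the drawing, and besides O6 and C8 it bears a trifluoromethyl group and a pyridine ring, attached through the ring carbon next to the nitrogen. C8-C7 and C5-O6 share no atom, so the ring divides into two parts, one holding C7 and O6, the other C5 and C8. Every pair of atoms bonded on the right is already bonded on the left, so the step makes no bond between new partners. All atoms on both sides are drawn without a formal charge. C5 is a stereocentre on the left side alone. The right side holds two molecules. One of them, `O=[C:7]=[O:6]`, is carbon dioxide, with C7 double-bonded to O6 and to the carbonyl oxygen. The other, `[CH2:8]=[C:5](c1ccccn1)C(F)(F)F`, is an alkene with its double bond between C5 and C8, C8 being a terminal methylene end. Geometries, harmonic frequencies and energies are all computed at B3LYP-D3(BJ)/def2-SVP in the gas phase; the class is one in which one molecule becomes two; a reaction energy here is the product side's energy less the reactant side's, taken between the separate, relaxed molecules of the two sides. The electronic reaction energy of this step, -11.1 kcal/mol, becomes -13.3 kcal/mol with zero-point energy: the correction amounts to -2.2 kcal/mol. Splitting one molecule into two turns some vibrations into free motion; each vibration holds zero-point energy even at absolute zero, and the product side carries less of that energy. Over 8,144 computed steps of every class in which one molecule becomes two (up to 24 non-hydrogen atoms), the corrections centre on a median of -3.8 kcal/mol, with four in five between -5.0 kcal/mol and -2.4 kcal/mol; without a class to go by, the estimate is the electronic reaction energy less 3.8 kcal/mol, give or take 1.4 kcal/mol. Counting this class alone, 172 steps give a median correction of -2.6 kcal/mol, four in five between -3.2 kcal/mol and -2.3 kcal/mol; this step lies over that range. To estimate the reaction energy with zero-point energy of a further step of this class, take 2.6 kcal/mol off its electronic reaction energy and allow 0.6 kcal/mol, that range's farthest reach from its median; the two margins come from how far the corrections scatter; the error of the level itself is in neither. This step by the coarser rule: -14.9 kcal/mol, against -13.3 kcal/mol from the calculation, a gap of 1.6 kcal/mol, outside that rule's margin of 1.4 kcal/mol. The class's rule yields -11.1 kcal/mol less 2.6 kcal/mol, that is -13.7 kcal/mol, and leaves 0.4 kcal/mol to the computed -13.3 kcal/mol: inside the class's margin of 0.6 kcal/mol; of the two the class's rule lands nearer; since the class's margin is the longer side of the class's range, a step beyond the end nearer the median can still lie inside that margin.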